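The case is drawn as `COC(OC)[C:5]1=[C:1](C)[C:4](=O)[C:3](=[O:2])[O:6]1>>COC(OC)[C:5]([C:1](C)=[C:4]=O)=[O:6].[C-:3]#[O+:2]`. The reactant holds a five-membered ring of C5, C1, C4, C3 and O6. C5 carries a dimethoxymethyl group and C1 a methyl group, and these two carbons share the ring double bond. C4 and C3 stand next to each other, each with a carbonyl oxygen, O2 being the one on C3. O6 links C3 back to C5. Two ring bonds must break, O6-C3 and C3-C4, so C3 leaves with O2 as carbon monoxide. In the same step O6-C5 rises to a double bond, C4-C1 rises to a double bond and C1-C5 drops to a single bond. C3-O2 stands as a triple bond in the carbon monoxide on the right of the scheme. The step drawn here, read from left to right, is a loss of carbon monoxide from a furan-2,3-dione to an alpha-oxoketene.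

The saddle point and the minima on both sides were optimised at B3LYP-D3(BJ)/def2-SVP, and every other level named here is a single point on those geometries. The discussion concerns this one saddle point and ranks no level. How high is the barrier at each level, what reaction energy goes with it, and how far does each single point stand from the geometry's own level? The level is B3LYP-D3(BJ)/def2-SVP in the gas phase and the energies are given in electronic energy, unless something else is named; a barrier is counted from the reactant at its lowest located minimum.

The calculation finds for this step a barrier in electronic energy above the reactant at its lowest located minimum at B3LYP-D3(BJ)/def2-SVP in the gas phase that comes to 29.6 kcal/mol. The first single point gives a barrier in electronic energy above the reactant at its lowest located minimum at PBE0-D3(BJ)/def2-SVP//B3LYP-D3(BJ)/def2-SVP in the gas phase that comes to 36.6 kcal/mol. The second single point returns a barrier in electronic energy above the reactant at its lowest located minimum at M06-2X/6-31G(d)//B3LYP-D3(BJ)/def2-SVP in the gas phase that comes to 31.7 kcal/mol. The third yields a barrier in electronic energy above the reactant at its lowest located minimum at ωB97M-V/def2-TZVP//B3LYP-D3(BJ)/def2-SVP in the gas phase that comes to 30.1 kcal/mol.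

Now the reaction energies, between the ring and the two separate products. On the optimised structures the calculation assigns a reaction energy in electronic energy between the separate, relaxed molecules of the two sides at B3LYP-D3(BJ)/def2-SVP in the gas phase that comes to 17.2 kcal/mol. The single points, in the same order, begin with a reaction energy in electronic energy between the separate, relaxed molecules of the two sides at PBE0-D3(BJ)/def2-SVP//B3LYP-D3(BJ)/def2-SVP in the gas phase that comes to 25.3 kcal/mol. Next comes a reaction energy in electronic energy between the separate, relaxed molecules of the two sides at M06-2X/6-31G(d)//B3LYP-D3(BJ)/def2-SVP in the gas phase that comes to 16.3 kcal/mol. The third is a reaction energy in electronic energy between the separate, relaxed molecules of the two sides at ωB97M-V/def2-TZVP//B3LYP-D3(BJ)/def2-SVP in the gas phase that comes to 11.8 kcal/mol.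

There remains the size of each shift in the barrier, taken in the same order of levels. Set against B3LYP-D3(BJ)/def2-SVP, PBE0-D3(BJ)/def2-SVP//B3LYP-D3(BJ)/def2-SVP raises the barrier, counted from the reactant at its lowest located minimum, by 6.9 kcal/mol, both in electronic energy in the gas phase. For the second single point, set against B3LYP-D3(BJ)/def2-SVP, M06-2X/6-31G(d)//B3LYP-D3(BJ)/def2-SVP raises the barrier, counted from the reactant at its lowest located minimum, by 2.1 kcal/mol, both in electronic energy in the gas phase. And for the third, set against B3LYP-D3(BJ)/def2-SVP, ωB97M-V/def2-TZVP//B3LYP-D3(BJ)/def2-SVP moves the barrier, counted from the reactant at its lowest located minimum, by 0.5 kcal/mol, which counts as about the same, both in electronic energy in the gas phase.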